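How high is the barrier of the step `COC(=O)[N:8]=[N+:1]=[N-:5].CC(=O)OC[C:9]#[C:3]C>>COC(=O)[n:8]1[n:1][n:5][c:9](COC(C)=O)[c:3]1C`, and how does that number depend on the kind of energy and on the starting point of the count?

In the azide `COC(=O)[N:8]=[N+:1]=[N-:5]`, N8 carries the methoxycarbonyl group, and N5 is the free end of the chain of three nitrogens. In the alkyne `C[C:3]#[C:9]COC(C)=O`, C3 carries a methyl group and C9 carries an acetoxymethyl group. Two bonds must form, N8-C3 and N5-C9, and these close the five-membered ring of `COC(=O)[n:8]1[n:1][n:5][c:9](COC(C)=O)[c:3]1C`. In that ring the ester group on N8 stands beside the methyl group on C3.

The step drawn here, read from left to right, is a 1,3-dipolar cycloaddition of an azide to an alkyne.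

The forecaster expected a cost for bending both linear partners. It reasoned that the ester group should make the azide a better electrophilic partner for the weak donors on the alkyne. It expected this pairing to shave something off the barrier. It thought that the ester group beside the methyl group should push the barrier back up slightly. The forecaster expected the trade of two pi bonds for two new sigma bonds to release energy, and it thought the acyl group should trim that release a little.

Now for the numbers. Energies are given in electronic energy at ωB97M-V/def2-TZVP//B3LYP-D3(BJ)/def2-SVP in the gas phase and a barrier is counted from the separated molecules, unless something else is named. The calculation finds a 19.8 kcal/mol barrier at ωB97M-V/def2-TZVP//B3LYP-D3(BJ)/def2-SVP in the gas phase, in electronic energy, above the separated molecules. On the height of this saddle point, the blind forecast of 25.0 kcal/mol for the barrier in electronic energy above the separated molecules at ωB97M-V/def2-TZVP//B3LYP-D3(BJ)/def2-SVP in the gas phase turned out 5.2 kcal/mol too high.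

Next comes the kind of energy. Zero-point energy is the vibrational energy that a molecule keeps even in its lowest state. With this term included, the step has a 20.2 kcal/mol barrier at ωB97M-V/def2-TZVP//B3LYP-D3(BJ)/def2-SVP in the gas phase, in electronic energy with zero-point energy, above the separated molecules. Enthalpy gives a 20.0 kcal/mol barrier at ωB97M-V/def2-TZVP//B3LYP-D3(BJ)/def2-SVP in the gas phase, in enthalpy, above the separated molecules. The free energy brings a 32.6 kcal/mol barrier at ωB97M-V/def2-TZVP//B3LYP-D3(BJ)/def2-SVP in the gas phase, in free energy (harmonic, 1 atm), above the separated molecules. Treating the low modes separately leads to a 33.7 kcal/mol barrier at ωB97M-V/def2-TZVP//B3LYP-D3(BJ)/def2-SVP in the gas phase, in free energy (low modes after Grimme, 1 atm), above the separated molecules. A change of standard state gives a 30.7 kcal/mol barrier at ωB97M-V/def2-TZVP//B3LYP-D3(BJ)/def2-SVP in the gas phase, in free energy (harmonic, 1 M), above the separated molecules. With the low modes treated separately, the same change gives a 31.8 kcal/mol barrier at ωB97M-V/def2-TZVP//B3LYP-D3(BJ)/def2-SVP in the gas phase, in free energy (low modes after Grimme, 1 M), above the separated molecules.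

The count can also start elsewhere, because the two partners form a complex at the reactant end of the path. From that minimum the calculation gives a 26.4 kcal/mol barrier at ωB97M-V/def2-TZVP//B3LYP-D3(BJ)/def2-SVP in the gas phase, in electronic energy, above the complex of the two partners. The same start yields a 26.5 kcal/mol barrier at ωB97M-V/def2-TZVP//B3LYP-D3(BJ)/def2-SVP in the gas phase, in free energy (low modes after Grimme, 1 atm), above the complex of the two partners.

Last comes where the step leads. The path ends with a reaction energy of -60.2 kcal/mol at ωB97M-V/def2-TZVP//B3LYP-D3(BJ)/def2-SVP in the gas phase, in electronic energy, between the minima at the two ends of the path. The geometry level shows a reaction energy of -57.6 kcal/mol at B3LYP-D3(BJ)/def2-SVP in the gas phase, in electronic energy, between the minima at the two ends of the path. The step also has a reaction energy of -69.1 kcal/mol at ωB97M-V/def2-TZVP//B3LYP-D3(BJ)/def2-SVP in the gas phase, in electronic energy, between the separate, relaxed molecules of the two sides. The blind forecast of -54.0 kcal/mol for the reaction energy in electronic energy between the separate, relaxed molecules of the two sides at ωB97M-V/def2-TZVP//B3LYP-D3(BJ)/def2-SVP in the gas phase turned out 15.1 kcal/mol too high.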